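`[CH2:5]=[N+:9]=[N-:7].O=[N+]([O-])/[CH:1]=[CH:3]/C1CC1`

Read this reaction with its labels and ask which bonds are made and broken between C5, C1, N7 and C3: `[CH2:5]=[N+:9]=[N-:7].O=[N+]([O-])/[CH:1]=[CH:3]/C1CC1>>O=[N+]([O-])[C@H:1]1[CH2:5][N:9]=[N:7][C@@H:3]1C1CC1`. As drawn, from left to right, this step is a 1,3-dipolar cycloaddition of a diazo compound to an alkene.

Start with the new bonds. Two bonds form, C5-C1 and N7-C3. And what breaks? As drawn, nothing breaks. C5-N9 drops to a single bond, and C1-C3 drops to a single bond. The link between N9 and N7 is drawn as a double bond on the left of the arrow and on the right.

What are the two molecules? The first is diazomethane, a chain of three atoms. C5 is a methylene end with two hydrogens, and it is double-bonded to N9. N9 carries a formal plus charge and is double-bonded to N7, the terminal atom, which carries a formal minus charge. Its partner is an alkene with one hydrogen on each alkene carbon. C1 bears a nitro group, whose nitrogen carries a formal plus charge and whose single-bonded oxygen carries a formal minus charge. C3 bears a cyclopropyl group, a three-membered carbon ring. You can read from the drawing that the nitro group and the cyclopropyl group stand trans across the double bond between C1 and C3.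

Which end of the one molecule goes to which end of the other? C5 goes to C1, the carbon with the nitro group, and N7 goes to C3, the carbon with the cyclopropyl group.

What is new in the product? A ring runs from C1 through C5, N9, N7 and C3 back to C1. The formal charges on N9 and N7 are gone, and C1 and C3 are now stereocentres, C1 with its nitro group and C3 with its cyclopropyl group.

In this class two molecules meet at the saddle point; level, geometries and harmonic frequencies: B3LYP-D3(BJ)/def2-SVP; ideal gases, 298.15 K, 1 atm each; barriers count from the separated molecules. From electronic to Gibbs free energy a barrier adds three changes: zero-point energy, thermal enthalpy, and entropy times minus the temperature. The barrier goes from 10.7 kcal/mol in electronic energy to 24.4 kcal/mol in free energy: by +13.7 kcal/mol. The entropy term alone comes to +12.6 kcal/mol: at the saddle point two molecules move as one unit, and free motion has turned into vibration. 641 reactions counted for the class: a median correction of +14.4 kcal/mol, four in five between +13.4 kcal/mol and +15.5 kcal/mol; here it lies inside that range. What to try on a further reaction of the class: add 14.4 kcal/mol, allow a margin of 1.1 kcal/mol; at least four cases in five stayed inside that. Here: 10.7 kcal/mol plus 14.4 kcal/mol makes 25.1 kcal/mol, against 24.4 kcal/mol computed: 0.7 kcal/mol apart, inside the margin.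

How often such an estimate holds was counted on some computed cases of the class; for further cases it may hold less often.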